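`C=C/[CH:3]=[CH:8]\[CH:7]=[CH:5]/[CH2:9]C(F)(F)F>>C=C[CH2:3]/[CH:8]=[CH:7]\[CH:5]=[CH:9]\C(F)(F)F`

`C=C/[CH:3]=[CH:8]\[CH:7]=[CH:5]/[CH2:9]C1CCC1>>C=C[CH2:3]/[CH:8]=[CH:7]\[CH:5]=[CH:9]\C1CCC1`

The two reactions shown share their class: either one, taken from left to right as drawn, is a [1,5]-sigmatropic hydrogen shift.

The single change between the two structures is the group on C9: a trifluoromethyl group in the trifluoromethyl member, a cyclobutyl ring bonded through one of its carbons in the cyclobutyl member. On the left-hand side, each reaction has an open chain with three double bonds: a vinyl group on C3, then double bonds between C3 and C8 and between C7 and C5, and at the end C9, a saturated carbon holding H9, a second hydrogen and the group. On the right-hand side, C3 is a saturated carbon holding the former H9 and the vinyl group, and the double bonds in the chain stand between C8 and C7 and between C5 and C9. The change of bonds is the same in both reactions. H9-C3 forms and H9-C9 breaks. C8-C3 drops to a single bond, C5-C7 drops to a single bond, C7-C8 rises to a double bond and C9-C5 rises to a double bond. The group sits on C9 on both sides, directly on an atom whose bonds change: a saturated carbon on the left, a doubly bonded carbon with one hydrogen on the right. C5, C7 and C8 stand between it and C3.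

The four numbers rest on the structures optimised at B3LYP-D3(BJ)/def2-SVP; what is compared throughout is the electronic reaction energy in the gas phase; reaction energies are ranked with their signs, the more negative being the lower, and not ranked at 1.0 kcal/mol or less apart; for both members the reaction energy is taken between the reactant and the product, each at its lowest located minimum, right-hand side less left-hand side.

The trifluoromethyl member has a reaction energy of 7.8 kcal/mol at B3LYP-D3(BJ)/def2-SVP, the cyclobutyl member one of 4.9 kcal/mol, so that the cyclobutyl member lies 2.9 kcal/mol lower.

Taken at ωB97M-V/def2-TZVP, the reaction energy is 5.5 kcal/mol in the trifluoromethyl member's case and 2.6 kcal/mol in the cyclobutyl member's: the cyclobutyl member is lower in reaction energy by 2.9 kcal/mol.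

The cyclobutyl member's reaction energy less the trifluoromethyl member's equals the energy of an exchange on paper, in which the cyclobutyl member's reaction runs forwards and the trifluoromethyl member's backwards.

Between B3LYP-D3(BJ)/def2-SVP and ωB97M-V/def2-TZVP the shifts in reaction energy are -2.3 kcal/mol for the trifluoromethyl member, -2.3 kcal/mol for the cyclobutyl member: the difference stays at -2.9 kcal/mol, the same to the tenth.

For 243 counted pairs from 139 reactions of the class, signs aside, the median is 1.9 kcal/mol for a reaction energy's shift and 0.7 kcal/mol for a difference's change, and 1.9 kcal/mol bounds the change in eight pairs out of ten; 143 pairs can be ranked at B3LYP-D3(BJ)/def2-SVP, and at ωB97M-V/def2-TZVP the ranking is unchanged in 106, reversed in none and lost, as too close, in 37; the pairs counted for the class include this pair.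

On a further pair from this class, the difference at B3LYP-D3(BJ)/def2-SVP is kept as the estimate at ωB97M-V/def2-TZVP, with 1.9 kcal/mol either way covering eight cases out of ten; the lower member stays the lower in 106 of 143 pairs that can be ranked; for a single reaction energy the median shift is 1.9 kcal/mol: at least twice a difference's 0.7 kcal/mol; the 1.9 kcal/mol reflects how the differences scatter, not how accurate either level is.

In this pair the difference is the same to the tenth at both settings, within the rule's 1.9 kcal/mol; the ranking is the same both times: the cyclobutyl member lies lower at B3LYP-D3(BJ)/def2-SVP and at ωB97M-V/def2-TZVP.

How often such an estimate holds was counted on some computed cases of the class; for further cases it may hold less often.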